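The forecaster could see the structures and which bonds change; it could see no number of the calculation. The step as drawn is `C[C:7]1=[C:6](Br)[CH2:8][O:2][S@@:4](=O)[CH2:5]1>>C[C:7]([C:6](Br)=[CH2:8])=[CH2:5].O=[S:4]=[O:2]`.

As drawn, from left to right, this step is a retro-hetero-Diels-Alder loss of sulfur dioxide from a sultine to a diene.

What do the structures show? In the reactant, six atoms make up the ring: C7, C6, C8, O2, S4 and C5. C7 carries the methyl group and C6 carries the bromine, and a double bond joins these two ring atoms. S4 also bears an oxygen outside the ring. As drawn, C5-S4 and C8-O2 break. C5-C7 and C6-C8 rise to a double bond, C7-C6 drops to a single bond, and O2-S4 rises to a double bond.

What could be reasoned from that alone? The forecaster reasoned that the carbon-sulfur bond would stretch readily because it would start long and weak. It thought that sulfur would be soft and polarizable and would allow a long stretch. The forecaster judged the carbon-oxygen bond to be shorter and stiffer, and it expected oxygen to hold on more tightly. The stretch there should be smaller. The forecaster expected the methyl group and the bromine to change the barrier only a little because both should stand remote from the breaking bonds. The loss of two sigma bonds in one motion should still cost activation. The forecaster concluded that the transition state would be central.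

What stands at the top of the path? The saddle point is exo, with its reacting atoms in a ring of six, and the optimised structure has a single imaginary frequency of 401i cm-1.

How long is the carbon-sulfur bond there? The calculation starts with C5-S4 at 1.90 Å at the reactant end of the path and arrives at C5-S4 at 2.33 Å at the transition state. The forecast of 2.45 Å for C5-S4 is 0.12 Å longer than the calculated value and counts as a hit.

The carbon-oxygen bond comes next. Here the calculation has C8-O2 at 1.44 Å at the reactant end of the path and C8-O2 at 1.96 Å at the transition state. The forecast of 2.05 Å for C8-O2 is 0.09 Å longer than the calculated value and counts as a hit. The guess that the stretch would be smaller here does not hold, however: C8-O2 has lengthened more than C5-S4 at the transition state.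

How far have the bonds come at that point? The charges are IAO charges and the bond orders are of Wiberg's kind, in the IAO basis, at B3LYP-D3(BJ)/def2-SVP. The two breaking bonds show a C5-S4 bond order of 0.39 at the transition state and a C8-O2 bond order of 0.41. The bonds of the diene carry a C5-C7 bond order of 1.39, a C6-C8 bond order of 1.41 and a C7-C6 bond order of 1.36, and the ring bond of the departing sulfur dioxide has an O2-S4 bond order of 1.12. C5-S4 stands at 54% of its change in bond order, and C8-O2 stands at 57% of its change in bond order. The two breaking bonds have made 55% of their change in bond order on average. Along the path the bonds change in one stage. The blind forecast that the transition state would be central holds: the saddle point is central.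

What happens on the atoms of the departing fragment? The reactant has O2 with a charge of -0.55 e at the reactant end of the path and S4 with a charge of 1.24 e, and the saddle point has O2 with a charge of -0.66 e at the transition state and S4 with a charge of 1.25 e.

Now the motion across the saddle point. C5-S4 makes up 21% of the stretching of the two breaking bonds in the imaginary mode, and C8-O2 makes up 79% of the stretching of the two breaking bonds in the imaginary mode.

The final question is the height of the climb. Unless the sentence names something else, read every energy as free energy (low modes after Grimme, 1 atm) at ωB97M-V/def2-TZVP on geometries from B3LYP-D3(BJ)/def2-SVP in the gas phase and every barrier as measured from the minimum at the reactant end of the path. The balance of the whole step comes to a reaction energy of 0.0 kcal/mol at ωB97M-V/def2-TZVP//B3LYP-D3(BJ)/def2-SVP in the gas phase, in free energy (low modes after Grimme, 1 atm), between the minima at the two ends of the path. For the climb itself the calculation gives a barrier of 23.4 kcal/mol at ωB97M-V/def2-TZVP//B3LYP-D3(BJ)/def2-SVP in the gas phase, in free energy (low modes after Grimme, 1 atm), above the minimum at the reactant end of the path. The blind forecast of 22.0 kcal/mol for the barrier in free energy (low modes after Grimme, 1 atm) above the minimum at the reactant end of the path at ωB97M-V/def2-TZVP//B3LYP-D3(BJ)/def2-SVP in the gas phase lies 1.4 kcal/mol under the calculated value and counts as a hit.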